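`C[O:9][C:2](=[O:6])/[C:3](O)=[N:4]\O`

Start with the bonds, class. One bond has to be made: O9-N4 forms. One has to go: C2-O9 breaks. Write the whole change out as `C[O:9][C:2](=[O:6])/[C:3](O)=[N:4]\O>>C[O:9][N:4](O)[C:3](O)=[C:2]=[O:6]` and follow the methoxy oxygen. In the reactant `C[O:9][C:2](=[O:6])/[C:3](O)=[N:4]\O` O9 belongs to the ester group on C2. In the product `C[O:9][N:4](O)[C:3](O)=[C:2]=[O:6]` it is attached to N4, two atoms along the chain. What happens to the skeleton in between? As drawn, C3-N4 drops to a single bond and C2-C3 rises to a double bond, so that C2 ends up doubly bonded on both sides, to C3 and to O6. Which atoms take part at the saddle point? O9, C2, C3 and N4, and there the reacting atoms form a ring of four atoms.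

The saddle point and the minima on either side of it were optimised at B3LYP-D3(BJ)/def2-SVP, and every other level is a single point on those geometries. You now have two questions. How high is the barrier for moving O9 across? And how much does that number move when the level changes while the structures stay as they are?

You need a convention for the energies: what follows is electronic energy at B3LYP-D3(BJ)/def2-SVP in the gas phase wherever nothing else is named, with each barrier counted from the minimum at the reactant end of the path. For the geometry's own level the calculation gives a barrier of 95.8 kcal/mol in electronic energy above the minimum at the reactant end of the path at B3LYP-D3(BJ)/def2-SVP in the gas phase. Take the dispersion term away, and the calculation gives a barrier of 96.5 kcal/mol in electronic energy above the minimum at the reactant end of the path at B3LYP/def2-SVP//B3LYP-D3(BJ)/def2-SVP in the gas phase. Change the functional and the basis set, and it gives a barrier of 104.2 kcal/mol in electronic energy above the minimum at the reactant end of the path at M06-2X/def2-TZVP//B3LYP-D3(BJ)/def2-SVP in the gas phase. With the last functional of the set it gives a barrier of 100.0 kcal/mol in electronic energy above the minimum at the reactant end of the path at ωB97M-V/def2-TZVP//B3LYP-D3(BJ)/def2-SVP in the gas phase.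

And where does the path end? At the geometry's own level the calculation gives a reaction energy of 80.0 kcal/mol in electronic energy between the minima at the two ends of the path at B3LYP-D3(BJ)/def2-SVP in the gas phase. The next level yields a reaction energy of 80.6 kcal/mol in electronic energy between the minima at the two ends of the path at B3LYP/def2-SVP//B3LYP-D3(BJ)/def2-SVP in the gas phase. Then comes a reaction energy of 77.9 kcal/mol in electronic energy between the minima at the two ends of the path at M06-2X/def2-TZVP//B3LYP-D3(BJ)/def2-SVP in the gas phase. The series closes with a reaction energy of 78.2 kcal/mol in electronic energy between the minima at the two ends of the path at ωB97M-V/def2-TZVP//B3LYP-D3(BJ)/def2-SVP in the gas phase.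

Now the shifts of the barrier against the geometry's own level, in the same order. According to the calculation, going from B3LYP-D3(BJ)/def2-SVP to B3LYP/def2-SVP//B3LYP-D3(BJ)/def2-SVP, in electronic energy in the gas phase, moves the barrier, counted from the minimum at the reactant end of the path, by 0.7 kcal/mol, which counts as about the same. What about the second functional? Here going from B3LYP-D3(BJ)/def2-SVP to M06-2X/def2-TZVP//B3LYP-D3(BJ)/def2-SVP, in electronic energy in the gas phase, raises the barrier, counted from the minimum at the reactant end of the path, by 8.4 kcal/mol. And for the third, going from B3LYP-D3(BJ)/def2-SVP to ωB97M-V/def2-TZVP//B3LYP-D3(BJ)/def2-SVP, in electronic energy in the gas phase, raises the barrier, counted from the minimum at the reactant end of the path, by 4.2 kcal/mol.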